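Notes on one step, so I can rebuild it later: `C[SiH:6](C)[C@H:3]1[CH:7]=[CH:4][CH:1]=[C:2]1c1ncco1>>C[SiH:6](C)[C@@H:7]1[CH:3]=[C:2](c2ncco2)[CH:1]=[CH:4]1`.

On seeing these structures the forecaster thought of one concerted transfer that would carry the silicon from C3 to C7. The forecaster pictured a bridged transition state with both silicon-carbon contacts partly formed.

As drawn, from left to right, this step is a [1,5]-sigmatropic shift of a silyl group around a cyclopentadiene ring.

What the drawing gives me directly: the ring has five carbons. C3 carries the silicon with its two methyl groups, C2 carries the oxazolyl group, and C3 is joined to both C2 and C7. Si6-C3 breaks and Si6-C7 forms. C3-C2 rises to a double bond, C4-C1 rises to a double bond, C7-C4 drops to a single bond and C1-C2 drops to a single bond.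

Back to the forecast. The forecaster reasoned that silicon should migrate far more easily than hydrogen or alkyl groups because its long and polarizable bonds to carbon should tolerate the bridged geometry. It expected an easy shift for that reason. The forecaster argued that the product should be somewhat more stable, on the mistaken premise that its whole diene would be conjugated with the oxazolyl group; it is the reactant that has this linear conjugation, while the product is cross-conjugated. The forecaster concluded that this supposed gain in stability should trim the barrier slightly. The silicon should sit roughly equidistant from C3 and C7, with each contact stretched well beyond a normal single bond. The forecaster inferred from the supposed mild energy drive that the breaking contact to C3 should be a little shorter than the forming contact to C7. The forecaster judged the transition state central because the two distances should lie so close.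

Now the calculation. What follows is electronic energy at B3LYP-D3(BJ)/def2-TZVP on geometries from B3LYP-D3(BJ)/def2-SVP in the gas phase wherever nothing else is named, with each barrier counted from the reactant at its lowest located minimum.

For the step as a whole the calculation gives a reaction energy in electronic energy between the separate, relaxed molecules of the two sides at B3LYP-D3(BJ)/def2-TZVP//B3LYP-D3(BJ)/def2-SVP in the gas phase that comes to 1.9 kcal/mol. The guess that the product would be more stable does not hold at this level. The climb comes out as a barrier of 15.1 kcal/mol in electronic energy above the reactant at its lowest located minimum at B3LYP-D3(BJ)/def2-TZVP//B3LYP-D3(BJ)/def2-SVP in the gas phase. The blind forecast of 14.0 kcal/mol for the barrier in electronic energy above the reactant at its lowest located minimum at B3LYP-D3(BJ)/def2-TZVP//B3LYP-D3(BJ)/def2-SVP in the gas phase came out 1.1 kcal/mol too low, which counts as a hit.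

Next, the geometry. The optimised saddle point has a single imaginary frequency of 265i cm-1. The departing silicon starts with Si6-C3 measuring 1.95 Å at the reactant end of the path and then stands with Si6-C3 measuring 2.21 Å at the transition state. The forecast of 2.22 Å for Si6-C3 came out 0.01 Å too long, which counts as a hit.

On the arriving side the saddle point has Si6-C7 measuring 2.18 Å. The forecast of 2.32 Å for Si6-C7 came out 0.14 Å too long, which counts as a hit. That contact ends with Si6-C7 measuring 1.94 Å at the product end of the path.

How far has everything come at the saddle point? By bond order is meant the Wiberg bond order in the IAO basis, by charge the IAO charge, at B3LYP-D3(BJ)/def2-SVP. On C3 the path carries a charge of -0.36 e on C3 at the reactant end of the path, and then a charge of -0.22 e on C3 at the transition state. On C7 it carries a charge of -0.14 e on C7 at the reactant end of the path, and then a charge of -0.24 e on C7 at the transition state. The silicon goes with a charge of 0.98 e on Si6 at the reactant end of the path and a charge of 1.00 e on Si6 at the transition state.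

The two silicon contacts appear as Si6-C7 with a bond order of 0.41 and Si6-C3 with a bond order of 0.36. Around the ring stand C3-C2 with a bond order of 1.31 and C4-C1 with a bond order of 1.50. The other two ring bonds appear as C7-C4 with a bond order of 1.30 and C1-C2 with a bond order of 1.34.

Si6-C7 stands at 52% of its change in bond order, and Si6-C3 stands at 56% of its change in bond order. The two forming and breaking bonds have made 54% of their change in bond order on average. The blind forecast that the transition state would be central holds: the transition state is central.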